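At the reactant end of the path two molecules stand apart, and the step as drawn is `CC(C)(C)[C:5]#[N+:8][CH2-:1].CS[C:2]#[CH:9]>>CS[C:2]1=[CH:9][CH2:1][N:8]=[C:5]1C(C)(C)C`. As drawn, from left to right, this step is a 1,3-dipolar cycloaddition of a nitrile ylide to an alkyne.

Trust the drawing for connections and for nothing beyond them: it holds no distance and no energy. So read only what it can give. In the left-hand molecule, C5 carries the tert-butyl group and is triply bonded to N8, which bears the formal positive charge. N8 is joined to C1, a methylene end with the formal negative charge. In the right-hand molecule, C2 carries the methylthio group, C9 carries the one hydrogen, and C2-C9 is drawn as a triple bond.

The molecule on the right of the arrow holds a five-membered ring. Going round it, one meets C1, N8, C5, C2 and C9. Two bonds must form, C5-C2 and C1-C9, and C2-C9 and C5-N8 are drawn double in the ring. C5 bears the tert-butyl group and C2 the sulfur, so C5-C2 joins the two substituted carbons. C1 holds two hydrogens and C9 one. Count the heavy atoms on each side: none is lost and none is gained. The tert-butyl and methylthio groups keep their own connections throughout.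

Everything else has to come from the calculation, and its terms need fixing at the outset. Here the level is B3LYP-D3(BJ)/def2-SVP in the gas phase, energies are told in electronic energy and a barrier is measured from the complex of the two partners, save where something else is named. By bond order is meant the Wiberg bond order in the IAO basis.

Where on the path does the transition state lie? The transition state comes at 25% of the stretch of the path in which the bonds change. How far apart stand C5 and C2, and C1 and C9, at that place? At 25% of the stretch of the path in which the bonds change, the electronic energy at B3LYP-D3(BJ)/def2-SVP in the gas phase is 5.3 kcal/mol above the complex of the two partners, with C5-C2 at 2.53 Å (bond order 0.17), C1-C9 at 2.46 Å (0.21). How high is the barrier there? The calculation gives a 5.3 kcal/mol barrier at B3LYP-D3(BJ)/def2-SVP in the gas phase, in electronic energy, above the complex of the two partners. Beside it stands a 6.5 kcal/mol barrier at ωB97M-V/def2-TZVP//B3LYP-D3(BJ)/def2-SVP in the gas phase, in electronic energy, above the complex of the two partners. And how far have the two forming bonds moved at that saddle point? At the transition state the two forming bonds stand, on average, at 17% of their change in bond order; under 40% counts as early and over 60% as late, so it is early; the per cent of the stretch measures something else, the place on the way. The path runs in one stage.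

What remains of the gaps between C5 and C2, and between C1 and C9, further along? At 77% of the stretch of the path in which the bonds change, the electronic energy at B3LYP-D3(BJ)/def2-SVP in the gas phase is 43.0 kcal/mol below the complex of the two partners, with C5-C2 at 2.01 Å (bond order 0.75), C1-C9 at 1.64 Å (0.93). The path goes on beyond the point at 77% of that stretch: the energy there is still 47.0 kcal/mol above the minimum at the product end of the path. The step as a whole has a reaction energy of -90.0 kcal/mol at B3LYP-D3(BJ)/def2-SVP in the gas phase, in electronic energy, between the minima at the two ends of the path.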